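What did the forecaster have in front of it? Only the drawn structures, the list of bonds that change, and the question. No energy, no length, no charge. I start from the same place.

I name the two molecules: partner A is `C/[CH:4]=[CH:8]/[OH:1]`, which bears O1, C4, C8 and H1, and partner B is `N=[C:6]=[O:7]`, which bears C6 and O7. The whole step, with labels, is `C/[CH:4]=[CH:8]/[OH:1].N=[C:6]=[O:7]>>[H]/N=[C:6](\[OH:7])[CH:4](C)[CH:8]=[O:1]`. I read the bookkeeping off the drawing. C4-C6 forms. O7-H1 forms. O1-H1 breaks. C8-C4 drops to a single bond, and C8-O1 rises to a double bond. C6-O7 drops to a single bond. The reacting atoms C4, C8, O1, H1, O7 and C6 make a ring of six atoms at the transition state. The methyl group stays on C4 throughout.

Now the forecaster's reasoning, kept short. The forecaster reasoned that C4 would be the attacking carbon, fed by the hydroxyl group through the double bond. It reasoned that C6 would be strongly electrophilic because it lies between two heteroatoms. On the cost side, the forecaster argued that the enol would give up its conjugation and that the cumulated unit would have to bend. On the other side, the forecaster judged that the electrophilic carbon and an easy ring of six would keep the barrier from being a very tall one. The methyl group was thought to help and hinder in equal measure. For the geometry, the forecaster expected the new carbon-carbon bond to be roughly midway, since O7 should pick up basicity only once that bond has come along. The proton was then expected to sit somewhat beyond midway toward O7. The forecaster concluded that the transition state would be central.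

Now I go through the calculation, item by item. I take the carbon-carbon distance to begin with. The optimised saddle point has C4-C6 measuring 1.94 Å at the transition state. The forecast of 2.05 Å for C4-C6 came out 0.11 Å too long, which counts as a hit.

Next, the proton. I ask where H1 sits between its two oxygens. In the computed structure, O1-H1 at the transition state, 1.05 Å, is shorter than O7-H1, 1.48 Å. So the guess that the proton would sit beyond midway toward O7 does not hold. For the new bond to oxygen, the blind forecast of 1.30 Å for O7-H1 at the transition state came out 0.18 Å too short.

Then the energy. I fix the convention once: what follows is electronic energy at M06-2X/def2-TZVP on geometries from B3LYP-D3(BJ)/def2-SVP in the gas phase wherever nothing else is named, with each barrier counted from the separated molecules. The climb comes out as a barrier in electronic energy above the separated molecules at M06-2X/def2-TZVP//B3LYP-D3(BJ)/def2-SVP in the gas phase that comes to 20.9 kcal/mol. On that height, the blind forecast of 23.0 kcal/mol for the barrier in electronic energy above the separated molecules at M06-2X/def2-TZVP//B3LYP-D3(BJ)/def2-SVP in the gas phase came out 2.1 kcal/mol too high.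

One question is left: how far have the bonds come at the saddle point? A definition is needed: by bond order is meant the Wiberg bond order in the IAO basis, by charge the IAO charge, at B3LYP-D3(BJ)/def2-SVP. For the carbon-carbon bond, C4-C6 has covered 49% of the way to its product bond order at the transition state. For the incoming bond of the proton, O7-H1 has covered 28% of the way to its product bond order, and for the outgoing one, O1-H1 has covered 28% of the way to its product bond order. Over all of them, the three forming and breaking bonds have made 35% of their change in bond order on average. As to the position along the path, the blind forecast that the transition state would be central does not hold: the transition state is early.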